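I start with the drawings. In `N#C[C:3]#[N+:1][O-:8]` the carbon C3 carries a cyano group and is joined to N1, and N1 carries the oxygen O8. So C3 and O8 are the two ends that can reach a partner. In `O=C/[CH:9]=[CH:6]/Cl` the carbons C6 and C9 share the double bond. C9 carries the formyl group. C6 carries the chlorine. Each alkene carbon has exactly one group on it, and the two groups differ. That gives me a fork.

Two orientations exist, and I name them by where the formyl-bearing carbon ends up. In the formyl-bearing carbon at oxygen path, C3-C6 and O8-C9 form: `N#C[C:3]#[N+:1][O-:8].O=C/[CH:9]=[CH:6]/Cl>>N#C[C:3]1=[N:1][O:8][C@H:9](C=O)[C@H:6]1Cl`. The product is `N#C[C:3]1=[N:1][O:8][C@H:9](C=O)[C@H:6]1Cl`, with the formyl group on the ring carbon bonded to O8 and the chlorine on the ring carbon bonded to C3. In the formyl-bearing carbon at carbon path, C3-C9 and O8-C6 form: `N#C[C:3]#[N+:1][O-:8].O=C/[CH:9]=[CH:6]/Cl>>N#C[C:3]1=[N:1][O:8][C@H:6](Cl)[C@H:9]1C=O`. The product is `N#C[C:3]1=[N:1][O:8][C@H:6](Cl)[C@H:9]1C=O`, with the two groups exchanged. Two bonds form on either path. On both, the bond between C6 and C9 drops to a single bond, and the bond between N1 and C3 drops to a double bond. On both, the reacting atoms form a ring of five atoms at the transition state, and the formyl group is s-cis to the reacting double bond beside it. Only the pairing of the ends differs.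

Which pairing should come with the lower barrier? The forecaster reasoned that the cyano group would drain density from C3. The forecaster reasoned that C6 would be the electrophilic carbon of the alkene, since the formyl group on C9 would pull density away from the position beta to it. The forecaster mistook C3 for the nucleophilic end of its molecule, which in a nitrile oxide is the oxygen, and reasoned that C3 should bond to C6. It reasoned that O8 should then go to C9. From that mistaken premise, the forecaster argued that the other pairing would fight the polarization of both partners. The forecaster expected that the formyl-bearing carbon at oxygen path would have the lower barrier. Barriers are counted from the separated molecules; unless something else is named they are given in electronic energy, in the gas phase, at ωB97M-V/def2-TZVP//B3LYP-D3(BJ)/def2-SVP. The blind forecast that the formyl-bearing carbon at oxygen path would have the lower barrier does not hold: the barrier in electronic energy above the separated molecules at ωB97M-V/def2-TZVP//B3LYP-D3(BJ)/def2-SVP in the gas phase on the formyl-bearing carbon at carbon path, 15.0 kcal/mol, and that on the formyl-bearing carbon at oxygen path, 15.0 kcal/mol, are about the same.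

I now go to the saddle points, one at a time. Bond orders are Wiberg bond orders in the IAO basis, at B3LYP-D3(BJ)/def2-SVP. I take the formyl-bearing carbon at oxygen path. Its optimised structure has C3-C6 at 2.12 Å and O8-C9 at 2.36 Å at the transition state of the formyl-bearing carbon at oxygen path. That saddle point has a synchronicity of 0.78 at the transition state of the formyl-bearing carbon at oxygen path. On average the two forming bonds stand at 28% of their change in bond order at the transition state of the formyl-bearing carbon at oxygen path.

Now I put the same questions to the other orientation. The optimised structure there has C3-C9 at 2.20 Å and O8-C6 at 2.30 Å at the transition state of the formyl-bearing carbon at carbon path. That saddle point has a synchronicity of 0.87 at the transition state of the formyl-bearing carbon at carbon path. On average the two forming bonds stand at 27% of their change in bond order at the transition state of the formyl-bearing carbon at carbon path.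

I have both structures, so I return to the energy gap between them. On that gap, the barrier in electronic energy above the separated molecules at ωB97M-V/def2-TZVP//B3LYP-D3(BJ)/def2-SVP in the gas phase of the formyl-bearing carbon at oxygen path and that of the formyl-bearing carbon at carbon path lie 0.0 kcal/mol apart, which counts as about the same. I commit to that and go no further: the formyl-bearing carbon at oxygen path and the formyl-bearing carbon at carbon path lie too close to name a winner.

What sets the two transition states apart? I take one question at a time. On how evenly the two new bonds develop, the synchronicity at the transition state of the formyl-bearing carbon at oxygen path, 0.78, is smaller than that at the transition state of the formyl-bearing carbon at carbon path, 0.87. On how far they have come, the mean share of their change in bond order that the two forming bonds have made at the transition state of the formyl-bearing carbon at carbon path, 27%, and that at the transition state of the formyl-bearing carbon at oxygen path, 28%, are about the same. On the place of the saddle points along the paths, the transition state is early in both paths.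

Now the two ring products. The reaction energy in electronic energy between the separate, relaxed molecules of the two sides at ωB97M-V/def2-TZVP//B3LYP-D3(BJ)/def2-SVP in the gas phase on the formyl-bearing carbon at carbon path, -47.6 kcal/mol, is lower than that on the formyl-bearing carbon at oxygen path, -45.3 kcal/mol.

One further pair of barriers remains. The barrier in electronic energy above the separated molecules at B3LYP-D3(BJ)/def2-SVP in the gas phase on the formyl-bearing carbon at carbon path, 11.6 kcal/mol, and that on the formyl-bearing carbon at oxygen path, 11.2 kcal/mol, are about the same.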